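`C/[CH:7]=[CH:3]/OC(F)(F)F.N#Cc1ccc([C:10](=[O:6])[O:1][OH:8])cc1`

Start with what you can read off the drawing. C7 of the double bond carries a methyl group and C3 carries a trifluoromethoxy group. In the other molecule, a cyano group sits on the benzene ring, para to C10, and C10 bears O6 and the peroxy chain O1-O8-H8. Here is the step as drawn: `C/[CH:7]=[CH:3]/OC(F)(F)F.N#Cc1ccc([C:10](=[O:6])[O:1][OH:8])cc1>>C[C@H:7]1[C@H:3](OC(F)(F)F)[O:8]1.N#Cc1ccc([C:10]([OH:6])=[O:1])cc1`. As drawn, from left to right, this step is an epoxidation of an alkene by a peracid (the Prilezhaev reaction).

Which bonds must change? The C7-O8 and C3-O8 bonds form, the O8-O1 and O8-H8 bonds break, and the H8-O6 bond forms.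

What might you forecast from this alone? The forecaster reasoned that the methyl group on C7 was a modest donor. It reasoned that the three fluorines pulled on the oxygen at C3 and weakened its donation. The forecaster judged the alkene to be only mildly activated. The forecaster argued that the cyano group would make O8 more electrophilic and O8-O1 easier to break. The forecaster inferred a barrier from these effects. The forecaster reasoned that the step would trade a weak oxygen-oxygen bond and a carbon-carbon pi bond for two strong carbon-oxygen bonds and an acid oxygen-hydrogen bond. It expected a strongly downhill step.

So how high is the barrier? What follows is electronic energy at ωB97M-V/def2-TZVP on geometries from B3LYP-D3(BJ)/def2-SVP in the gas phase, with each barrier counted from the separated molecules, wherever nothing else is named. The calculation gives a 21.5 kcal/mol barrier at ωB97M-V/def2-TZVP//B3LYP-D3(BJ)/def2-SVP in the gas phase, in electronic energy, above the separated molecules. The blind forecast of 14.0 kcal/mol for the barrier in electronic energy above the separated molecules at ωB97M-V/def2-TZVP//B3LYP-D3(BJ)/def2-SVP in the gas phase was 7.5 kcal/mol too low.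

From where do you count? You have a second zero, the minimum that the two partners form on meeting. From there you get a 26.2 kcal/mol barrier at ωB97M-V/def2-TZVP//B3LYP-D3(BJ)/def2-SVP in the gas phase, in electronic energy, above the complex of the two partners.

Now keep the geometries and change the level. The barrier in electronic energy above the separated molecules in the gas phase, always with the saddle point and the minima on both sides as optimised at B3LYP-D3(BJ)/def2-SVP, comes to 10.0 kcal/mol at B3LYP-D3(BJ)/def2-SVP, 23.9 kcal/mol at M06-2X/6-311+G(d,p), 22.6 kcal/mol at M06-2X/6-31G(d), 21.8 kcal/mol at ωB97X-D/def2-TZVP and 21.5 kcal/mol at ωB97M-V/def2-TZVP. What does each shift come to, taken one at a time? First, set against B3LYP-D3(BJ)/def2-SVP, M06-2X/6-311+G(d,p)//B3LYP-D3(BJ)/def2-SVP raises the barrier, counted from the separated molecules, by 13.9 kcal/mol; both barriers are in electronic energy in the gas phase. Next, set against B3LYP-D3(BJ)/def2-SVP, M06-2X/6-31G(d)//B3LYP-D3(BJ)/def2-SVP raises the barrier, counted from the separated molecules, by 12.6 kcal/mol; both barriers are in electronic energy in the gas phase. Last, set against B3LYP-D3(BJ)/def2-SVP, ωB97X-D/def2-TZVP//B3LYP-D3(BJ)/def2-SVP raises the barrier, counted from the separated molecules, by 11.8 kcal/mol; both barriers are in electronic energy in the gas phase.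

Where does the step lead? The path ends with a -61.7 kcal/mol reaction energy at ωB97M-V/def2-TZVP//B3LYP-D3(BJ)/def2-SVP in the gas phase, in electronic energy, between the minima at the two ends of the path. The geometry's own level has a -62.0 kcal/mol reaction energy at B3LYP-D3(BJ)/def2-SVP in the gas phase, in electronic energy, between the minima at the two ends of the path. The separated molecules show a -55.3 kcal/mol reaction energy at ωB97M-V/def2-TZVP//B3LYP-D3(BJ)/def2-SVP in the gas phase, in electronic energy, between the separate, relaxed molecules of the two sides. The blind forecast of -55.0 kcal/mol for the reaction energy in electronic energy between the separate, relaxed molecules of the two sides at ωB97M-V/def2-TZVP//B3LYP-D3(BJ)/def2-SVP in the gas phase was 0.3 kcal/mol too high, which counts as a hit.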